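At the reactant end of the path stand the two molecules of this reaction, drawn here with the reacting atoms labelled: `CC[C:1]#[N+:4][N-:6]C.CS[C:8]#[CH:9]>>CC[c:1]1[n:4][n:6](C)[cH:9][c:8]1SC`. In the first molecule, C1 carries an ethyl group and is triple-bonded to N4, which bears the formal plus charge. N4 is joined to N6, which bears the formal minus charge and a methyl group. In the second molecule, C8 carries the methylthio group and is triple-bonded to C9, which carries one hydrogen.

On the right of the arrow these five atoms make up one ring: C1 is joined to C8, C8 to C9, C9 to N6, N6 to N4, and N4 to C1. The ethyl group stays on C1, the methyl group on N6 and the methylthio group on C8. Two bonds form, C1-C8 and N6-C9, so a five-membered ring closes.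

The step drawn here, read from left to right, is a 1,3-dipolar cycloaddition of a nitrile imine to an alkyne.

The drawn structures leave the energy profile open, and two conventions apply to everything that comes. In this account, energies are given in electronic energy at B3LYP-D3(BJ)/def2-SVP in the gas phase and a barrier is counted from the complex of the two partners, unless something else is named. For the bonds, the charges are IAO charges and the bond orders are of Wiberg's kind, in the IAO basis.

Where along the stretch of changing bonds does the transition state lie? The transition state comes at 20% of the stretch of the path in which the bonds change.

The atoms to look at there are C1 with C8 and N6 with C9. 20% of the way along the stretch of the path in which the bonds change, the electronic energy at B3LYP-D3(BJ)/def2-SVP in the gas phase lies 6.2 kcal/mol above the complex of the two partners; C1-C8 measures 2.43 Å (bond order 0.18), N6-C9 measures 2.34 Å (0.21).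

Is this transition state early or late? Early or late is judged here by the bond orders: on average the two forming bonds have come 15% of their way at the transition state (early under 40%, late over 60%), which makes it early; the place on the way, in per cent of the stretch, is a second measure.

How high is the barrier? The calculation arrives at a 6.2 kcal/mol barrier at B3LYP-D3(BJ)/def2-SVP in the gas phase, in electronic energy, above the complex of the two partners. Right beside it stands a 7.7 kcal/mol barrier at ωB97M-V/def2-TZVP//B3LYP-D3(BJ)/def2-SVP in the gas phase, in electronic energy, above the complex of the two partners.

Which of the two, N6-C9 or C1-C8, has come further at the transition state? At the transition state, N6-C9 and C1-C8 are about equally far along.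

And over the whole stretch, do N6-C9 and C1-C8 change together or one after the other? Along the path N6-C9 and C1-C8 change together. The path has a single stage.

Where does each of the two bonds reach the middle of its change? N6-C9 reaches half of its change at 49% of the stretch of the path in which the bonds change, and C1-C8 reaches half of its change at 51% of that stretch.

Then look again at C1 with C8 and at N6 with C9. 74% of the way along the stretch of the path in which the bonds change, the electronic energy at B3LYP-D3(BJ)/def2-SVP in the gas phase lies 52.0 kcal/mol below the complex of the two partners; C1-C8 measures 1.73 Å (bond order 0.96), N6-C9 measures 1.66 Å (0.95).

The path goes on beyond the point at 74% of that stretch: the energy there is still 53.7 kcal/mol above the minimum at the product end of the path. For the step as drawn, the calculation finds a reaction energy of -105.7 kcal/mol at B3LYP-D3(BJ)/def2-SVP in the gas phase, in electronic energy, between the minima at the two ends of the path.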